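I start with what is drawn. The reactant is `CC(=O)[c:10]1[cH:8][cH:7][cH:13][c:6]([O:4][CH2:11][CH:5]=[CH2:3])[cH:12]1`. A benzene ring carries two groups. On C6 sits the ether oxygen O4, and O4 holds an allyl chain: C11, then C5, then the terminal methylene C3. On C10 sits an acetyl group. Between C6 and C10 lies C12, which bears one hydrogen. C12 is therefore joined both to the carbon with the oxygen and to the carbon with the acetyl group.

Now the product, `CC(=O)[C:10]1=[CH:8][CH:7]=[CH:13][C:6](=[O:4])[C@H:12]1[CH2:3][CH:5]=[CH2:11]`. C12 has become tetrahedral and carries the allyl chain through C3. O4 is a ketone oxygen on C6. I list the changes. C12-C3 forms. O4-C11 breaks. C6-O4 rises to a double bond. C11-C5 rises to a double bond. C5-C3 drops to a single bond. The ring is left as a cyclohexadienone. The six atoms O4, C11, C5, C3, C12 and C6 make up the reacting array, and its shape at the transition state is a chair.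

What would one expect from that alone? The forecaster reasoned that the main cost should come from the ring giving up its benzene character. It thought the acetyl group on C10 would add a little to the barrier by making C12 a poorer partner for the new bond. The forecaster argued that the ring would resist early closure of C12-C3, so that O4-C11 should change earlier. It reasoned that the step should be endothermic, so the transition state should sit late. The forecaster pictured one pass over one hill, and it expected no resting place on the way.

Now I walk the path. I need conventions before any number. For the energies, unless something else is named, an energy here is an electronic energy at B3LYP-D3(BJ)/def2-SVP in the gas phase, and a barrier is counted from the minimum at the reactant end of the path. For the bonds, by bond order is meant the Wiberg bond order in the IAO basis.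

I look near the reactant end, at the gap between C12 and C3 and at the ether bond. 4% into the stretch of the path in which the bonds change, the electronic energy at B3LYP-D3(BJ)/def2-SVP in the gas phase stands at 11.8 kcal/mol above the minimum at the reactant end of the path; C12-C3 is 2.60 Å long (bond order 0.05), O4-C11 is 1.48 Å long (0.88).

Next I want the top of the hill. Where along the stretch is it? The transition state lies at 55% of the stretch of the path in which the bonds change. I look at the same two contacts there. 55% into the stretch of the path in which the bonds change, the electronic energy at B3LYP-D3(BJ)/def2-SVP in the gas phase stands at 31.8 kcal/mol above the minimum at the reactant end of the path; C12-C3 is 2.18 Å long (bond order 0.37), O4-C11 is 2.11 Å long (0.30).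

That settles my question about placement: the blind forecast that the transition state would be late does not hold: judged by how far the bond changes have come, the transition state is central.

Which of the two bonds stands where at the top? The computed bond orders say that at the transition state, O4-C11 is further along than C12-C3. I also want the midpoints of both changes. O4-C11 is half changed at 42% of the stretch of the path in which the bonds change, and C12-C3 is half changed at 62% of that stretch. As for the sequence over the whole path, the blind forecast that O4-C11 would change before C12-C3 along the path has the numbers leaning its way: they put O4-C11 ahead, though not by enough on every measure for a firm call.

How many stages does the profile have? The forecast that the path would run in one stage holds: the path has a single stage.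

Now the height. The path's own level yields a barrier in electronic energy above the minimum at the reactant end of the path at B3LYP-D3(BJ)/def2-SVP in the gas phase that comes to 31.8 kcal/mol. A single-point energy on the same geometries yields a barrier in electronic energy above the minimum at the reactant end of the path at ωB97M-V/def2-TZVP//B3LYP-D3(BJ)/def2-SVP in the gas phase that comes to 37.8 kcal/mol. On the height of the hill, the blind forecast of 33.0 kcal/mol for the barrier in electronic energy above the minimum at the reactant end of the path at B3LYP-D3(BJ)/def2-SVP in the gas phase was 1.2 kcal/mol too high, which counts as a hit.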